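The forecaster began from a drawing: `C[C:3]1=[C:4](c2cccc(C(F)(F)F)c2)[CH2:1][O:8][S@:6](=O)[CH2:5]1>>C[C:3]([C:4](c1cccc(C(F)(F)F)c1)=[CH2:1])=[CH2:5].O=[S:6]=[O:8]`.

The step drawn here, read from left to right, is a retro-hetero-Diels-Alder loss of sulfur dioxide from a sultine to a diene.

The forecaster reasoned that the two breaking bonds would be quite different. Those bonds are C5-S6 and C1-O8, and both belong to the six-membered ring of the sultine. Walking round that ring gives C3, C4, C1, O8, S6 and C5, with a double bond between C3 and C4. C3 bears a methyl group, C4 bears an aryl ring with a trifluoromethyl group, and S6 carries one further oxygen outside the ring. On the product side, C3-C4 drops to a single bond, C5-C3 and C4-C1 each rise to a double bond, and O8-S6 rises to a double bond in sulfur dioxide.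

The forecaster thought that a bond to sulfur would be long from the start and would lengthen readily, so it expected C5-S6 to stretch the more. The forecaster judged C1-O8 to be the stronger bond and expected it to stretch to a lesser extent. The forecaster concluded that both bonds would be substantially stretched at the transition state, and it judged that point central. The forecaster assumed that moderate heating would suffice for this fragmentation, and it chose its barrier to match. The methyl group should give only a small push, and the aryl group should not speed the step much.

Each of those claims needs its own test. What has to be known about the sulfur side? A starting length and a length at the saddle point are both needed, and the optimised structures supply C5-S6 at 1.88 Å at the reactant end of the path and C5-S6 at 2.21 Å at the transition state. The forecast of 2.40 Å for C5-S6 was 0.19 Å too long.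

The same two lengths are needed for the oxygen side, where the path runs from C1-O8 at 1.45 Å at the reactant end of the path to C1-O8 at 2.00 Å at the transition state. The forecast of 2.05 Å for C1-O8 was 0.05 Å too long, which counts as a hit. The guess that C5-S6 would stretch the more did not hold, since C1-O8 has lengthened more by the transition state.

A distance alone leaves a question open: how much bonding remains across each stretched gap? Charges are IAO charges and bond orders are Wiberg bond orders in the IAO basis, at B3LYP-D3(BJ)/def2-SVP. At the saddle point the calculation has a bond order of 0.45 for C5-S6 at the transition state and a bond order of 0.38 for C1-O8.

What about the bonds that stay in place? The carbon chain shows a bond order of 1.33 for C5-C3, a bond order of 1.42 for C4-C1 and a bond order of 1.37 for C3-C4, and the link between sulfur and oxygen shows a bond order of 1.11 for O8-S6.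

Where does the charge sit along the way? The calculation places -0.57 e on O8 at the reactant end of the path and -0.70 e on O8 at the transition state. For sulfur it places 1.25 e on S6 at the reactant end of the path and 1.27 e on S6 at the transition state.

Does the path pause anywhere? Along the path the bonds change in one stage.

How far have the two breaking bonds come at the top? C5-S6 has made 48% of its change in bond order at the transition state, and C1-O8 has made 59% of its change in bond order. On average the two breaking bonds stand at 54% of their change in bond order. The blind forecast that the transition state would be central holds: the saddle point is central.

One question remains, and it concerns energy. Energies are given in electronic energy at ωB97M-V/def2-TZVP//B3LYP-D3(BJ)/def2-SVP in the gas phase, unless something else is named, and a barrier is counted from the reactant at its lowest located minimum. For the complete fragmentation the calculation has a reaction energy in electronic energy between the separate, relaxed molecules of the two sides at ωB97M-V/def2-TZVP//B3LYP-D3(BJ)/def2-SVP in the gas phase that comes to 10.0 kcal/mol.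

How high is the pass on the way there? The climb to the saddle point comes out as a 22.7 kcal/mol barrier in electronic energy above the reactant at its lowest located minimum at ωB97M-V/def2-TZVP//B3LYP-D3(BJ)/def2-SVP in the gas phase. The blind forecast of 30.0 kcal/mol for the barrier in electronic energy above the reactant at its lowest located minimum at ωB97M-V/def2-TZVP//B3LYP-D3(BJ)/def2-SVP in the gas phase was 7.3 kcal/mol too high.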